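`C[OH:9].O=[N:4][NH:8]O`

The forecaster thought of an exchange across four atoms: O9 would end up on the nitroso nitrogen N4, H9 would move over to the amino nitrogen N8, and the N8-N4 bond would break. It reasoned that all four changes would run through one ring of O9, H9, N8 and N4. The forecaster reasoned that N4 should be electrophilic because its oxygen would pull density away. It also expected N8 to make a reasonable leaving group, since its lone pair could take up the proton as the nitrogen-nitrogen bond stretched. O9 should be a weak nucleophile and H9 should be a poorly acidic proton, so the forecaster argued that O9-N4 would have to be made in good part before the proton could move. That should raise the barrier. The forecaster concluded that a good leaving group and a polarised N4 would keep the barrier down, and it guessed one firm figure for the climb. The proton should stand roughly midway between O9 and N8, and the forecaster guessed a length for H9-N8 to match. O9-N4 should still be considerably stretched at the top, and the forecaster guessed a length for that bond too. The transition state should lie centrally because the bonds would form and break to comparable extents.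

Turning to the calculation, partner A is `C[OH:9]`, which bears H9 and O9, and partner B is `O=[N:4][NH:8]O`, which bears N4 and N8. In partner B, N4 carries the doubly bonded oxygen, and N8 carries a hydroxyl group and one hydrogen. In partner A, O9 carries the methyl group and H9. On the product side O9 sits on N4, which keeps its double bond to oxygen, and N8 holds the former H9 beside its hydroxyl group. As for the course of the reaction, the path runs in one stage.

What I want from a result like this is the price of the step, then where the atoms stand at the top of it. First the price. What follows is electronic energy at ωB97M-V/def2-TZVP on geometries from B3LYP-D3(BJ)/def2-SVP in the gas phase wherever nothing else is named, with each barrier counted from the separated molecules. Start with what it costs to bring the two molecules into the ring. The 39.1 kcal/mol of electronic energy to distort partner A, the 38.0 kcal/mol of electronic energy to distort partner B and the electronic interaction energy of -42.1 kcal/mol between them add up to the barrier of 35.0 kcal/mol in electronic energy above the separated molecules at B3LYP-D3(BJ)/def2-SVP in the gas phase. The main figure for the step is a barrier of 47.1 kcal/mol in electronic energy above the separated molecules at ωB97M-V/def2-TZVP//B3LYP-D3(BJ)/def2-SVP in the gas phase. The blind forecast of 32.0 kcal/mol for the barrier in electronic energy above the separated molecules at ωB97M-V/def2-TZVP//B3LYP-D3(BJ)/def2-SVP in the gas phase was 15.1 kcal/mol too low. Between the two sides of the step stands a reaction energy of 9.0 kcal/mol in electronic energy between the separate, relaxed molecules of the two sides at ωB97M-V/def2-TZVP//B3LYP-D3(BJ)/def2-SVP in the gas phase.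

Next come the frontier orbitals of the two molecules. Partner A has the HOMO of partner A at -7.3 eV at B3LYP-D3(BJ)/def2-SVP and the LUMO of partner A at 1.4 eV at B3LYP-D3(BJ)/def2-SVP. Partner B has the HOMO of partner B at -6.7 eV at B3LYP-D3(BJ)/def2-SVP and the LUMO of partner B at -1.6 eV at B3LYP-D3(BJ)/def2-SVP. Across the pair, the gap from the HOMO of partner A to the LUMO of partner B at B3LYP-D3(BJ)/def2-SVP, 5.7 eV, is smaller than the gap from the HOMO of partner B to the LUMO of partner A at B3LYP-D3(BJ)/def2-SVP, 8.1 eV.

Now the ring itself, starting with the proton. Its old bond shows O9-H9 at 0.97 Å at the reactant end of the path, then O9-H9 at 1.33 Å at the transition state. Its new bond shows H9-N8 at 1.16 Å. The forecast of 1.30 Å for H9-N8 was 0.14 Å too long. The finished bond comes to H9-N8 at 1.03 Å at the product end of the path.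

Then the heavy atoms. The nitrogen-nitrogen bond begins with N8-N4 at 1.36 Å at the reactant end of the path and reaches N8-N4 at 2.00 Å at the transition state. Across the ring, the new link shows O9-N4 at 2.04 Å. The forecast of 1.85 Å for O9-N4 was 0.19 Å too short. The end of the path brings O9-N4 at 1.40 Å at the product end of the path.

One more tool for reading the ring: the charges are IAO charges and the bond orders are of Wiberg's kind, in the IAO basis, at B3LYP-D3(BJ)/def2-SVP. On the new bonds, the bond order of O9-N4 at the transition state, 0.38, is smaller than that of H9-N8, 0.58. On the old ones, the bond order of N8-N4 at the transition state, 0.48, is larger than that of O9-H9, 0.31. Put as progress, H9-N8 has made 64% of its change in bond order at the transition state and O9-N4 has made 36% of its change in bond order. The proton is ahead, so the forecast that O9-N4 would be made in good part before the proton could move does not hold. For the bonds on their way out, O9-H9 has made 64% of its change in bond order and N8-N4 has made 60% of its change in bond order. Around the proton, at the transition state, O9-H9 and H9-N8 are about equally far along. Over the whole ring, on average the four forming and breaking bonds stand at 56% of their change in bond order at the transition state. The blind forecast that the transition state would be central holds: this is a central transition state.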